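Notes for later. Bonds to make and break, read from `C[C:2]1(C)[S:7][CH:3]=[CH:6][CH:9]=[C:5]1c1ccc(Br)cc1>>C[C:2](C)=[C:5](c1ccc(Br)cc1)/[CH:9]=[CH:6]\[CH:3]=[S:7]`: S7-C2 breaks, and it is the one bond lost outright; no new bond joins two atoms that were apart. Along the chain the drawing shifts the double bonds. S7-C3 rises to a double bond. C2-C5 rises to a double bond. C9-C6 rises to a double bond. C5-C9 drops to a single bond. C6-C3 drops to a single bond.

As drawn, from left to right, this step is a six-electron ring opening of a 2H-thiopyran, in which the bond from sulfur to the saturated ring carbon breaks, to an open-chain thiocarbonyl compound with a cis middle double bond.

Now the left side, atom by atom. The ring has six atoms, one sulfur and five carbons. S7 is bonded to C2 and C3. C2 is the saturated ring carbon and carries two methyl groups. C5, its neighbour in the ring, carries the para-bromophenyl group and is double-bonded to C9. C3 and C6 share the other ring double bond, and C9-C6 is the single bond between the two double bonds.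

On the right side the ring is gone. S7 is the thiocarbonyl sulfur on C3 at one end of the chain, and C2, with its two methyl groups, is double-bonded to C5 at the other end. C5 keeps the para-bromophenyl group. The cis double bond in the middle is C9-C6.

The bond to follow along the path is S7-C2. Conventions for what comes next: the level is B3LYP-D3(BJ)/def2-SVP in the gas phase and the energies are given in electronic energy, unless something else is named; a barrier is counted from the minimum at the reactant end of the path. For the bonds, the bond orders are of Wiberg's kind, in the IAO basis. The path has a single stage.

Where on the stretch is S7-C2 midway through its change? S7-C2 is half changed at 47% of the stretch of the path in which the bonds change. Staying on S7-C2, the point at 51% of the stretch of the path in which the bonds change has an electronic energy at B3LYP-D3(BJ)/def2-SVP in the gas phase of 21.9 kcal/mol above the minimum at the reactant end of the path, with 2.51 Å for S7-C2 (bond order 0.44).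

Where does the transition state lie? 64% of the stretch of the path in which the bonds change lies before the transition state. And is it early or late? Judged by how far the bond change has come at the transition state, 73% (under 40% early, over 60% late), the transition state is late; the per cent of the stretch says where it lies on the way, which is another measure. How high does it stand? The calculation gives a barrier of 22.6 kcal/mol above the minimum at the reactant end of the path, in electronic energy at B3LYP-D3(BJ)/def2-SVP in the gas phase. Beside it stands a barrier of 30.6 kcal/mol above the minimum at the reactant end of the path, in electronic energy at ωB97M-V/def2-TZVP//B3LYP-D3(BJ)/def2-SVP in the gas phase.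

S7-C2 once more: the point at 99% of the stretch of the path in which the bonds change has an electronic energy at B3LYP-D3(BJ)/def2-SVP in the gas phase of 20.9 kcal/mol above the minimum at the reactant end of the path, with 2.99 Å for S7-C2 (bond order 0.08). The point at 99% of that stretch is not the path's end: its energy stands 2.3 kcal/mol above the minimum at the product end of the path. The step carries an 18.6 kcal/mol reaction energy between the minima at the two ends of the path, in electronic energy at B3LYP-D3(BJ)/def2-SVP in the gas phase.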